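I start with what is drawn. The diene `[CH2:3]=[CH:9][C:1](=[CH2:6])F` has fluorine on C1, and its ends are C3 and C6. Its partner `O=C/[CH:8]=[CH:4]/C(F)(F)F` has an aldehyde group on C8 and a trifluoromethyl group on C4. In the second reaction the partner is `O=C/[CH:8]=[CH:4]/c1ccco1`: the aldehyde group stays on C8, and a 2-furyl group stands on C4. That is the one change. Everything else is shared.

I write down the bonds. C3-C8 forms and C6-C4 forms, and a ring of six atoms closes. C3-C9, C1-C6 and C8-C4 each drop to a single bond, and C9-C1 rises to a double bond. Now I place the change. C4 gains a bond, and the varied group sits directly on it.

What should that do? The forecaster reasoned that the trifluoromethyl group would pull electron density out of the double bond. It expected that pull to reinforce the aldehyde group and make the alkene more electrophilic. The forecaster argued that the 2-furyl group would donate electron density into the alkene. It thought this donation would partly cancel the activation by the aldehyde group. It expected conjugation with the 2-furyl ring to stabilise the reactant, and it reasoned that losing this conjugation would be felt partly at the transition state. The forecaster concluded that the trifluoromethyl member would have the lower barrier, and it guessed a size for the gap.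

Barriers are counted from the separated molecules; unless something else is named they are given in electronic energy, in the gas phase, at ωB97M-V/def2-TZVP//B3LYP-D3(BJ)/def2-SVP. The blind forecast that the trifluoromethyl member would have the lower barrier holds: the barrier in electronic energy above the separated molecules at ωB97M-V/def2-TZVP//B3LYP-D3(BJ)/def2-SVP in the gas phase for the 2-furyl member, 19.6 kcal/mol, is higher than that for the trifluoromethyl member, 15.1 kcal/mol. Concerning the size of that gap, the blind forecast of 3.0 kcal/mol for the gap by which the trifluoromethyl member would lie below the other, both barriers taken in electronic energy above the separated molecules at ωB97M-V/def2-TZVP//B3LYP-D3(BJ)/def2-SVP in the gas phase, came out 1.5 kcal/mol too small, which counts as a hit. In the calculation, the barrier in electronic energy above the separated molecules at ωB97M-V/def2-TZVP//B3LYP-D3(BJ)/def2-SVP in the gas phase of the 2-furyl member lies 4.5 kcal/mol above that of the trifluoromethyl member.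

Now I go to the two transition states, one bond at a time. The group stands on C4. The next bond to ask about is C6-C4. C6-C4 at the transition state of the 2-furyl member, 2.12 Å, is longer than that bond at the transition state of the trifluoromethyl member, 2.07 Å. I turn to the bond at the aldehyde end, C3-C8. C3-C8 at the transition state of the trifluoromethyl member, 2.58 Å, is longer than that bond at the transition state of the 2-furyl member, 2.33 Å. Now I set the two bonds side by side inside each member. C6-C4 at the transition state of the trifluoromethyl member, 2.07 Å, is shorter than C3-C8, 2.58 Å. C6-C4 at the transition state of the 2-furyl member, 2.12 Å, is shorter than C3-C8, 2.33 Å.

Distances are one measure. I want bond orders as well. Bond orders are Wiberg bond orders in the IAO basis, at B3LYP-D3(BJ)/def2-SVP. I take the mean progress of the two forming bonds. The mean share of their change in bond order that the two forming bonds have made at the transition state of the trifluoromethyl member, 33%, and that at the transition state of the 2-furyl member, 38%, are about the same. Within the trifluoromethyl member I can rank the pair. C6-C4 is further along than C3-C8 at the transition state of the trifluoromethyl member. Evenness comes next. The synchronicity at the transition state of the 2-furyl member, 0.87, is larger than that at the transition state of the trifluoromethyl member, 0.67. Where on the path do these saddle points stand? The transition state is early in both members.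

Then the end of the step. Each member closes its ring, to `O=C[C@H]1CC=C(F)C[C@@H]1C(F)(F)F` and to `O=C[C@@H]1CC=C(F)C[C@H]1c1ccco1`. The reaction energy in electronic energy between the separate, relaxed molecules of the two sides at ωB97M-V/def2-TZVP//B3LYP-D3(BJ)/def2-SVP in the gas phase for the 2-furyl member, -40.5 kcal/mol, is higher than that for the trifluoromethyl member, -49.8 kcal/mol. I also note the barriers from the geometry calculations. The barrier in electronic energy above the separated molecules at B3LYP-D3(BJ)/def2-SVP in the gas phase for the trifluoromethyl member, 7.1 kcal/mol, is lower than that for the 2-furyl member, 13.7 kcal/mol.

Does the C3-C8 distance at the transition state go along with the barrier here?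

In this pair the lower barrier in electronic energy above the separated molecules at ωB97M-V/def2-TZVP//B3LYP-D3(BJ)/def2-SVP in the gas phase goes with the longer C3-C8 distance at the transition state.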